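Start with the reacting atoms in `C/[C:3](=[CH:4]/O)[NH:2][CH2:6][CH2:8]C>>C/[C:3]([C@H:4](O)[CH2:8]C)=[NH+:2]/[CH2-:6]`: C4 carries a hydroxyl group and one hydrogen, C3 carries a methyl group and the nitrogen N2, and a double bond joins C3 to C4. Sorted by what happens to the bonds, this step stands with steps that start from one molecule, from a public data set, recomputed alike, in which likewise a carbon-carbon bond forms, a carbon-carbon bond breaks, a carbon-nitrogen single bond becomes a double bond and a carbon-carbon double bond becomes a single bond. The class takes in which changing bonds share an atom and leaves out all else in a structure; in size the members go up to 9 non-hydrogen atoms. N2 bears one hydrogen and a propyl chain, and that chain runs from N2 through the methylene carbons C6 and C8 to a terminal methyl group. The starting molecule is an open chain with no ring anywhere in it. The step cuts the propyl chain between its two methylene carbons: C6-C8 breaks. C8 keeps its methyl group, and C8-C4 forms as a new bond on the carbon that holds the hydroxyl group. C3-C4 drops to a single bond and N2-C3 rises to a double bond. The product has a formal plus charge on N2, a formal minus charge on the methylene end C6, and an ethyl group on C4, which now bears four different substituents and is drawn as a stereocentre. At the saddle point the reacting atoms C3, C4, C8, C6 and N2 form a ring of five atoms. Barriers from the minimum at the reactant end of the path, in electronic energy, in the gas phase, on geometries optimised at B3LYP-D3(BJ)/def2-SVP. At B3LYP-D3(BJ)/def2-SVP this step's barrier is 83.2 kcal/mol, at ωB97M-V/def2-TZVP 89.7 kcal/mol: a move by +6.5 kcal/mol. Eight of ten of the 38 steps of its class computed alike show a move between +2.8 kcal/mol and +7.4 kcal/mol, with a median of +5.1 kcal/mol: this step lies inside that span. The barrier at ωB97M-V/def2-TZVP of a next step computed alike is estimated by its barrier at B3LYP-D3(BJ)/def2-SVP with the class's median added, give or take 2.3 kcal/mol: in the class itself that held for eight of ten or more of the steps. On this step itself the barrier at B3LYP-D3(BJ)/def2-SVP lies 6.5 kcal/mol from the one at ωB97M-V/def2-TZVP; the median added brings it to 88.3 kcal/mol, 1.4 kcal/mol away: within the allowance. This step belongs to the 38 steps counted.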